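`FC(F)(F)[C:7]([CH:2]=[CH2:1])=[CH2:5].COC(=O)[C:8](F)=[CH2:3]>>COC(=O)[C@:8]1(F)[CH2:5][C:7](C(F)(F)F)=[CH:2][CH2:1][CH2:3]1`

`C[C:7]([CH:2]=[CH2:1])=[CH2:5].COC(=O)[C:8](F)=[CH2:3]>>COC(=O)[C@@:8]1(F)[CH2:5][C:7](C)=[CH:2][CH2:1][CH2:3]1`

Each of the two reactions drawn here, read from left to right, is a Diels-Alder reaction.

The trifluoromethyl member and the methyl member share one dienophile, the methyl ester of alpha-fluoroacrylic acid: the methylene end C3 is doubly bonded to C8, and C8 carries a fluorine atom and the ester group. Each diene is a butadiene with the carbon chain C5, C7, C2, C1, in which C5 and C1 are the methylene ends and C7 and C2 are the inner carbons. In both reactions two bonds form, C1-C3 and C5-C8. The double bonds C1-C2, C7-C5 and C3-C8 each drop to a single bond, and C2-C7 rises to a double bond; no bond breaks. The one group that is changed stands on C7: a trifluoromethyl group in the trifluoromethyl member, a methyl group in the methyl member. C7 forms no new bond. It is the neighbour of C5, the diene end that forms C5-C8, so the changed group stands next to an atom that gains a bond. Each product is a cyclohexene, a six-membered ring of C8, C5, C7, C2, C1 and C3 with one double bond, C2-C7. In this ring C7 carries the changed group, and C8 carries the fluorine atom and the ester group.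

Every barrier below is an electronic energy at B3LYP-D3(BJ)/def2-SVP; the two barriers have the same kind of zero: the separated molecules; one set of geometries, from the gas phase, serves both media; no lower barrier is named where the two lie within 1.0 kcal/mol.

The barriers in the gas phase are 8.8 kcal/mol for the trifluoromethyl member and 10.8 kcal/mol for the methyl member: the two lie 2.0 kcal/mol apart, and the trifluoromethyl member has the lower barrier.

For the trifluoromethyl member the barrier in a conductor-like polarizable continuum model of toluene is 8.8 kcal/mol, for the methyl member it is 11.0 kcal/mol; between the two lies a gap of 2.2 kcal/mol, the trifluoromethyl member being the lower.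

Between the gas phase and the conductor-like model of toluene the two barriers move by 0.0 kcal/mol (the trifluoromethyl member) and +0.2 kcal/mol (the methyl member); the gap, the methyl member's barrier less the trifluoromethyl member's, goes from +2.0 kcal/mol to +2.2 kcal/mol: a move of 0.2 kcal/mol.

For the 3,493 pairs counted in this class, which 3,736 reactions make up, a barrier's move has a median size of 0.4 kcal/mol, a gap's move one of 0.2 kcal/mol, and eight of ten gaps move by no more than 0.5 kcal/mol; where the gap is called in the gas phase, in 2,041 pairs, the order holds in the conductor-like model of toluene in 1,891, turns in none and is too close to call in 150; this pair is among those counted.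

Turning to a further pair of the class, the estimate of the gap in the conductor-like model of toluene is the gap in the gas phase, to within 0.5 kcal/mol in eight cases of ten; a barrier by itself moves by 0.4 kcal/mol in the median, at least twice as far as a gap (0.2 kcal/mol); the 0.5 kcal/mol comes from the spread of the gaps' moves and says nothing of the error of the continuum model.

This pair's gap moves by 0.2 kcal/mol, within the allowance of 0.5 kcal/mol; the order of the two holds, with the trifluoromethyl member the lower in the gas phase as in the conductor-like model of toluene.

How often such an estimate holds was counted on some computed cases of the class; for further cases it may hold less often.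

Outside that comparison, on the same geometries, the more reliable ωB97M-V/def2-TZVP gives gas-phase barriers of 16.7 kcal/mol for the trifluoromethyl member and 18.8 kcal/mol for the methyl member.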